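How high is the barrier of the step `O=[c:8]1[o:9][c:4](-c2ccccc2)[n:2][n:5]1-c1ccc(F)cc1>>O=[C:8]=[O:9].Fc1ccc([N-:5][N+:2]#[C:4]c2ccccc2)cc1`, and how far does it differ from one surrounding to another?

Let us read the reactant before touching any energy. It is a five-membered ring; going around it we meet C8, O9, C4, N2 and N5, and N5 closes back onto C8. C8 carries a doubly bonded oxygen outside the ring, so its three neighbours are that carbonyl oxygen, O9 and N5. C4 carries a phenyl group and stands between O9 and N2. N5 carries a para-fluorophenyl group and stands between N2 and C8. N2 bears no substituent; its neighbours are C4 and N5. As drawn, no atom of the reactant has a formal charge.

Now look at the right-hand side. One product is carbon dioxide, `O=[C:8]=[O:9]`, and it holds C8, O9 and the carbonyl oxygen. The other product, `Fc1ccc([N-:5][N+:2]#[C:4]c2ccccc2)cc1`, holds everything else in an open chain: the phenyl group on C4, then N2, then N5 with its para-fluorophenyl group. N5 bears a formal minus charge there and N2 a formal plus charge.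

So which bonds must change? C8 and O9 leave the ring as one unit. That unit is tied to the rest by two ring bonds, one at each end: N5-C8 on the side of C8 and C4-O9 on the side of O9. Those two bonds break. N2 and N5 are neighbours on both sides of the arrow. At the cut ends the drawing is rewritten: C8-O9 rises to a double bond, and C4-N2 goes from a double bond in the ring to a triple bond in the open chain.

No structure was relaxed in a solvent: each number there rests on single points at the gas-phase geometries and is set against the gas phase; energies are electronic, at B3LYP-D3(BJ)/def2-SVP, the barrier counted from the minimum at the reactant end of the path; 0.5 kcal/mol or less counts as about the same. The calculation finds a barrier of 53.6 kcal/mol in the gas phase. The conductor-like model lowers the barrier by 2.8 kcal/mol in acetonitrile and lowers it by 1.4 kcal/mol in toluene. SMD lowers the barrier by 2.4 kcal/mol in acetonitrile and lowers it by 1.1 kcal/mol in toluene. For each solvent the two continuum models, the conductor-like one and SMD, give barriers within 0.5 kcal/mol of each other. The charges are IAO charges. The labelled atoms are the five ring atoms, with C8 the carbonyl carbon, O9 the ring oxygen, C4 the carbon bearing the phenyl group, N2 the unsubstituted nitrogen and N5 the nitrogen bearing the para-fluorophenyl group; at them C4-O9 and N5-C8 break, while C4-N2 and C8-O9 gain bond order. Signs aside, the labelled atoms bear about as much charge at the transition state as at the reactant end of the path. Take 100 steps computed alike whose labelled atoms bear about as much charge, signs aside, at the transition state: acetonitrile in the conductor-like model lowers the barrier in 46 of them, leaves it about the same in 36 and raises it in 18; this step is among the 46 with the lower barrier; in SMD acetonitrile lowers this step's barrier.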